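The question is what barrier each of the two possible ring closures has when the nitrone `C=[N+]([O-])CC(=O)OC` meets the alkyne `C#CCC#N`.

Start from the atoms as drawn in `COC(=O)C[N+:1](=[CH2:4])[O-:5]`. N1 carries a formal positive charge and O5 a formal negative charge. N1 is bonded to O5, to C4 by a double bond, and to a methylene group that leads on to the methyl ester. C4 is a methylene end: it bears two hydrogens and no other group. O5 bears no group at all. In `N#CC[C:3]#[CH:2]` the triple bond joins C2 and C3. C2 is the terminal carbon and bears one hydrogen. C3 bears the cyanomethyl group, a methylene carbon with a cyano group on it, so that saturated carbon stands between the cyano group and the triple bond.

The alkyne can meet C4 and O5 in two orientations, and each gives a ring of five atoms: N1, C4, the two alkyne carbons and O5. One path, drawn as `COC(=O)C[N+:1](=[CH2:4])[O-:5].N#CC[C:3]#[CH:2]>>COC(=O)C[N:1]1[CH2:4][CH:2]=[C:3](CC#N)[O:5]1`, puts the substituted carbon at oxygen: C4-C2 forms and O5-C3 forms. The other path, drawn as `COC(=O)C[N+:1](=[CH2:4])[O-:5].N#CC[C:3]#[CH:2]>>COC(=O)C[N:1]1[CH2:4][C:3](CC#N)=[CH:2][O:5]1`, puts the substituted carbon at carbon: C4-C3 forms and O5-C2 forms. On both paths C4-N1 drops to a single bond and the triple bond between C2 and C3 ends as a double bond. Neither product carries a formal charge.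

The forecaster reasoned that O5 would be the electron-rich end of the nitrone. It expected the terminal carbon C2 to be the more electron-poor end of the alkyne (probably a mistake, as the terminal carbon of such an alkyne is usually the more electron-rich end), and it thought that C3 would be the better partner for O5. On that premise, the forecaster argued that the other orientation would force C4 onto what it took to be the less electrophilic alkyne carbon. It reasoned that the cyanomethyl group would be only weakly withdrawing and unconjugated, and that this group would narrow the preference a little and not reverse it. The forecaster expected that the path with the substituted carbon at oxygen would have the lower barrier, and it guessed a size for the gap.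

What follows is electronic energy at ωB97M-V/def2-TZVP on geometries from B3LYP-D3(BJ)/def2-SVP in the gas phase, with each barrier counted from the separated molecules, wherever nothing else is named. On the two barriers, the blind forecast that the substituted carbon at oxygen path would have the lower barrier holds: the barrier in electronic energy above the separated molecules at ωB97M-V/def2-TZVP//B3LYP-D3(BJ)/def2-SVP in the gas phase on the substituted carbon at carbon path, 9.3 kcal/mol, is higher than that on the substituted carbon at oxygen path, 7.0 kcal/mol. The blind forecast of 2.0 kcal/mol for the gap by which the substituted carbon at oxygen path would lie below the other, both barriers taken in electronic energy above the separated molecules at ωB97M-V/def2-TZVP//B3LYP-D3(BJ)/def2-SVP in the gas phase, came out 0.3 kcal/mol too small, which counts as a hit. The substituted carbon at oxygen path is favoured over the substituted carbon at carbon path, of the paths computed; the barrier in electronic energy above the separated molecules at ωB97M-V/def2-TZVP//B3LYP-D3(BJ)/def2-SVP in the gas phase of the substituted carbon at oxygen path lies 2.3 kcal/mol below that of the substituted carbon at carbon path.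

How far have the new bonds come at each transition state? Both transition states have the reacting atoms in a ring of five atoms. Bond orders are Wiberg bond orders in the IAO basis, at B3LYP-D3(BJ)/def2-SVP. Turning to the path with the substituted carbon at oxygen, C4-C2 has made 33% of its change in bond order at the transition state of the substituted carbon at oxygen path, and O5-C3 has made 27% of its change in bond order. That saddle point shows a synchronicity of 0.90 at the transition state of the substituted carbon at oxygen path. For the other path, C4-C3 has made 31% of its change in bond order at the transition state of the substituted carbon at carbon path, and O5-C2 has made 28% of its change in bond order. At the transition state of the substituted carbon at carbon path, C4-C3 and O5-C2 are about equally far along. The same saddle point shows a synchronicity of 0.95 at the transition state of the substituted carbon at carbon path.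

Setting the two structures side by side, the mean share of their change in bond order that the two forming bonds have made at the transition state of the substituted carbon at carbon path, 30%, and that at the transition state of the substituted carbon at oxygen path, 30%, are about the same. As for their place along the reaction coordinate, the transition state is early in both paths.

The two ring products come next: the reaction energy in electronic energy between the separate, relaxed molecules of the two sides at ωB97M-V/def2-TZVP//B3LYP-D3(BJ)/def2-SVP in the gas phase on the substituted carbon at carbon path, -56.7 kcal/mol, and that on the substituted carbon at oxygen path, -57.6 kcal/mol, are about the same.

Finally, the barrier in electronic energy above the separated molecules at B3LYP-D3(BJ)/def2-SVP in the gas phase on the substituted carbon at carbon path, 3.3 kcal/mol, is higher than that on the substituted carbon at oxygen path, 1.3 kcal/mol.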